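`C/[CH:1]=[S+:5]/[O-:7].O=C(c1ccco1)[CH:2]=[CH2:8]`

How far does the barrier of one step differ from one level of theory to another, when the geometries stay the same?

Start with the ring of atoms in which the bonds change: at the saddle point the reacting atoms C1, S5, O7, C8 and C2 form a ring of five atoms, and the step that passes through it is `C/[CH:1]=[S+:5]/[O-:7].O=C(c1ccco1)[CH:2]=[CH2:8]>>C[C@@H:1]1[S:5][O:7][CH2:8][C@H:2]1C(=O)c1ccco1`. The step drawn here, read from left to right, is a 1,3-dipolar cycloaddition of a sulfine (a thiocarbonyl oxide) to an alkene.

Read the two partners off the drawing. In the first, C1 carries a methyl group and a double bond to S5, and S5, with its formal positive charge, holds O7, with its formal negative charge. In the second, C2 and C8 share a double bond; C8 is a bare methylene end, and C2 bears the ketone carbonyl attached to the furan ring. Two bonds form: the new bond C1-C2 joins the two carbons, and the new bond O7-C8 closes the ring. C1-S5 drops to a single bond, and C2-C8 drops to a single bond.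

The saddle point and the minima on both sides were optimised at B3LYP-D3(BJ)/def2-SVP in gas phase. The levels B3LYP-D3(BJ)/def2-TZVP and PBE0-D3(BJ)/def2-SVP are single points on those geometries. Two questions stand open. What does each of those levels do to the barrier, and how high does the barrier then stand?

The level is B3LYP-D3(BJ)/def2-SVP in the gas phase and the energies are given in electronic energy, unless something else is named; a barrier is counted from the separated molecules. This step's numbers are for its exo transition state. Begin with one change of basis set: going from B3LYP-D3(BJ)/def2-SVP to B3LYP-D3(BJ)/def2-TZVP//B3LYP-D3(BJ)/def2-SVP, in electronic energy in the gas phase, raises the barrier, counted from the separated molecules, by 8.8 kcal/mol. Now take one change of functional on the original basis set: going from B3LYP-D3(BJ)/def2-SVP to PBE0-D3(BJ)/def2-SVP//B3LYP-D3(BJ)/def2-SVP, in electronic energy in the gas phase, moves the barrier, counted from the separated molecules, by 0.4 kcal/mol, which counts as about the same.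

How high is the barrier at each level, then? Taken level by level, with the saddle point and the minima on both sides kept as optimised at B3LYP-D3(BJ)/def2-SVP, the barrier in electronic energy above the separated molecules in the gas phase comes to 5.5 kcal/mol at B3LYP-D3(BJ)/def2-SVP, 14.3 kcal/mol at B3LYP-D3(BJ)/def2-TZVP and 5.1 kcal/mol at PBE0-D3(BJ)/def2-SVP.

Now the two sides of the drawing, the product against the two starting molecules. The calculation places the step at a reaction energy of -42.6 kcal/mol in electronic energy between the separate, relaxed molecules of the two sides at B3LYP-D3(BJ)/def2-SVP in the gas phase. Next comes a reaction energy of -25.3 kcal/mol in electronic energy between the separate, relaxed molecules of the two sides at B3LYP-D3(BJ)/def2-TZVP//B3LYP-D3(BJ)/def2-SVP in the gas phase. The third entry is a reaction energy of -49.8 kcal/mol in electronic energy between the separate, relaxed molecules of the two sides at PBE0-D3(BJ)/def2-SVP//B3LYP-D3(BJ)/def2-SVP in the gas phase.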